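Start with what sits at the reacting atoms in `Clc1ccccc1-[c:2]1nc[cH:5][n:3][n:9]1.CS[C:6]#[CH:8]>>CS[c:6]1[cH:5]cn[c:2](-c2ccccc2Cl)[cH:8]1.[N:3]#[N:9]`. On the triazine `Clc1ccccc1-[c:2]1nc[cH:5][n:3][n:9]1`, C2 carries a phenyl ring with a chlorine on the carbon next to the point of attachment, and C5 carries a hydrogen. On the alkyne `[CH:8]#[C:6]SC`, C6 carries a methylthio group and C8 a hydrogen.

The step drawn here, read from left to right, is a Diels-Alder reaction of a triazine or pyridazine with an alkyne in which dinitrogen leaves in the same kinetic step. From the saddle point the path followed at this level leads down to the aromatic ring and dinitrogen; at the bicyclic adduct's geometry, far below the saddle point, it crosses a nearly flat shelf, falling only a little, without stopping at a minimum: on this path cycloaddition and loss of dinitrogen are one step.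

The triazine is a six-membered ring with three nitrogens. C2 and C5 stand opposite each other in it; N3 and N9 are neighbours on one side between them, and the third nitrogen, unlabelled, is bonded to C2 on the other side. Two bonds form, C2-C8 and C5-C6, both between a triazine carbon and an alkyne carbon. Two bonds break, C2-N9 and N3-C5, and these cut N9 and N3 out of the ring as dinitrogen `[N:3]#[N:9]`. N9-N3, a ring bond of the triazine, ends as the triple bond of that molecule. C8-C6, the triple bond of the alkyne, ends as a ring bond of the product. The new ring in `CS[c:6]1[cH:5]cn[c:2](-c2ccccc2Cl)[cH:8]1` is a pyridine, with C8 and C6 where N9 and N3 stood: C8, with its hydrogen, now links C2 to C6, C2 bears the chlorophenyl group beside the ring nitrogen, and C6, across the ring from that nitrogen, bears the methylthio group.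

Counted from the separated molecules: electronic energies, gas phase, geometries from B3LYP-D3(BJ)/def2-SVP throughout. +3.9 kcal/mol: by so much this step's barrier moves from B3LYP-D3(BJ)/def2-SVP, 16.6 kcal/mol, to ωB97M-V/def2-TZVP, 20.5 kcal/mol. Of its class 296 steps are computed alike: for them that move has a median of +4.1 kcal/mol, and eight of ten lie between +3.0 kcal/mol and +6.4 kcal/mol: this step lies inside that span. The ωB97M-V/def2-TZVP barrier of a next step computed alike is estimated from its B3LYP-D3(BJ)/def2-SVP barrier by adding the class's median, and 2.3 kcal/mol is the allowance: of the steps counted, eight of ten or more bear that out. Left as it stands, this step's 16.6 kcal/mol at B3LYP-D3(BJ)/def2-SVP lies 3.9 kcal/mol from its barrier at ωB97M-V/def2-TZVP; with the median added the sum reads 20.7 kcal/mol and misses by 0.2 kcal/mol: within the allowance. The 296 steps counted include this step.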